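The diene `C/[CH:5]=[CH:7]/[CH:9]=[CH:3]/Cl` carries a methyl group on one terminus, C5, and a chlorine on the other, C3. In the alkyne `[CH:8]#[C:1]C#N` the cyano group sits on C1, and C8 bears only hydrogen. The product `C[C@@H:5]1[CH:7]=[CH:9][C@H:3](Cl)[CH:8]=[C:1]1C#N` contains a ring of six atoms. Two new bonds close it: C5-C1 forms and C3-C8 forms. Inside the diene, C5-C7 drops to a single bond, C9-C3 drops to a single bond, and C7-C9 rises to a double bond; in the alkyne, C1-C8 drops to a double bond.

From these structures the forecaster reasoned that the methyl group should help the diene meet the cyano-substituted alkyne. The chlorine was expected to change the reactivity only slightly. The forecaster argued that alkynes should react less readily than comparable alkenes, so the barrier was expected to be of middling height. For the reaction energy the forecaster reasoned that trading two pi bonds for two sigma bonds should release a good deal of energy, and it thought that an alkyne partner would add somewhat to that.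

A convention comes before any energy: the level is ωB97M-V/def2-TZVP//B3LYP-D3(BJ)/def2-SVP in the gas phase and the energies are given in electronic energy, unless something else is named; a barrier is counted from the separated molecules. For the saddle point, where the reacting atoms form a ring of six atoms, the calculation finds a barrier of 18.7 kcal/mol in electronic energy above the separated molecules at ωB97M-V/def2-TZVP//B3LYP-D3(BJ)/def2-SVP in the gas phase. The blind forecast of 24.0 kcal/mol for the barrier in electronic energy above the separated molecules at ωB97M-V/def2-TZVP//B3LYP-D3(BJ)/def2-SVP in the gas phase came out 5.3 kcal/mol too high. On the product side stands a reaction energy of -65.6 kcal/mol in electronic energy between the separate, relaxed molecules of the two sides at ωB97M-V/def2-TZVP//B3LYP-D3(BJ)/def2-SVP in the gas phase. As to that quantity, the blind forecast of -42.0 kcal/mol for the reaction energy in electronic energy between the separate, relaxed molecules of the two sides at ωB97M-V/def2-TZVP//B3LYP-D3(BJ)/def2-SVP in the gas phase came out 23.6 kcal/mol too high.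

The same saddle point can be quoted in other kinds of energy. With the vibrational ground state included, the computed value is a barrier of 19.7 kcal/mol in electronic energy with zero-point energy above the separated molecules at ωB97M-V/def2-TZVP//B3LYP-D3(BJ)/def2-SVP in the gas phase. The next kind is the enthalpy: going from electronic energy to enthalpy at B3LYP-D3(BJ)/def2-SVP in the gas phase moves the barrier, counted from the separated molecules, by 0.1 kcal/mol, which counts as about the same. The free energy comes next, and here going from electronic energy to free energy (harmonic, 1 atm) at B3LYP-D3(BJ)/def2-SVP in the gas phase raises the barrier, counted from the separated molecules, by 12.7 kcal/mol. When the low modes are treated after Grimme, the result is a barrier of 31.4 kcal/mol in free energy (low modes after Grimme, 1 atm) above the separated molecules at ωB97M-V/def2-TZVP//B3LYP-D3(BJ)/def2-SVP in the gas phase. The standard state of a free energy fixes the concentration or pressure at which every species is counted, and for dissolved species the usual choice is one mole per litre. On that standard state the optimised structures yield a barrier of 29.6 kcal/mol in free energy (low modes after Grimme, 1 M) above the separated molecules at ωB97M-V/def2-TZVP//B3LYP-D3(BJ)/def2-SVP in the gas phase.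

The remaining choice is the starting point of the count. The two partners form a complex ahead of the saddle point, and from there the climb is a barrier of 20.2 kcal/mol in electronic energy above the complex of the two partners at ωB97M-V/def2-TZVP//B3LYP-D3(BJ)/def2-SVP in the gas phase.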